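The forecaster in this case had the structures, the bonds that change and the setting of the calculation in front of it; it had no barrier and no distance from the calculation. The reaction as drawn is `[C@]([O-:10])(c1[nH]nnc1Sc1ccc(cc1)Cl)(OCC(F)(F)F)[NH2+:6]CCC.c1ccc[nH:8][c:1]1=[O:7]>>[OH:10][C@@]([NH:6]CCC)(OCC(F)(F)F)c1c(Sc2ccc(Cl)cc2)nn[nH]1.[OH:7][c:1]1cccc[n:8]1`. The change drawn is a proton relay through 2-pyridone that turns a zwitterionic tetrahedral adduct into the neutral form. In the substrate, `FC(F)(F)CO[C@@]([O-:10])([NH2+:6]CCC)c1[nH]nnc1Sc1ccc(Cl)cc1`, one carbon bears N6, O10, the trifluoroethoxy group and a triazole ring. N6 carries a formal positive charge and the hydrogen H6, while O10 carries a formal negative charge. The pyridone, `[nH:8]1[c:1](=[O:7])cccc1`, has H8 on its ring nitrogen N8 and O7 on C1. Two bonds form, O10-H8 and H6-O7, and two break, N6-H6 and N8-H8. In the products, `n1[nH]c(c(n1)Sc1ccc(cc1)Cl)[C@@](OCC(F)(F)F)([NH:6]CCC)[OH:10]` and `[n:8]1cccc[c:1]1[OH:7]`, the former H8 sits on O10 and the former H6 sits on O7.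

The forecaster reasoned that a charge-separated adduct would be poorly stabilised in the gas phase. It reasoned that neutralising this separation should release a great deal of energy, even after paying for the hydroxypyridine tautomer, which it mistook for the less favourable one; in the gas phase the free hydroxypyridine is slightly more stable than the pyridone. The forecaster judged that two strong, short contacts between the partners would leave little reorganisation to pay for. A low barrier should therefore be found. The forecaster reasoned that zero-point loss in the two stretching modes would bring the barrier down further on the free-energy scale.

For the geometry the forecaster pictured two coupled but unequal transfers. The forecaster reasoned that the alkoxide would pull H8 off N8, and that the negative charge growing on the pyridone would make O7 more basic. N8-H8 should therefore be clearly stretched at the saddle point. N6-H6 should be less advanced but lengthened, because H6 was thought to be strongly bound to O7 through a short contact.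

The source of both energies and geometries is OrbMol v2, which is a neural network potential. The scale is gas-phase free energy (298 K, 1 atm, low modes treated after Grimme), from the starting minimum; in that minimum the molecules form one complex. For this step the calculation yields a 1.8 kcal/mol barrier. The blind forecast of 3.0 kcal/mol for the barrier proved 1.2 kcal/mol too high. The two sides of the step are separated by a reaction energy of -2.3 kcal/mol between the two end minima, with the products still together as one complex. At this level, and between these minima, the step releases less energy than the forecaster expected. The barrier is counted from one conformer and arrangement of the partners, and a lower one is not ruled out.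

The geometry comes next, beginning with the bonds that form. O10-H8 at the saddle point, 1.15 Å, is shorter than H6-O7, 1.42 Å. In the products the two bonds show O10-H8 of length 1.00 Å at the path's end and an H6-O7 distance of 1.00 Å at the path's end. The bond orders are of Wiberg's kind, from GFN2-xTB. The two forming bonds carry a bond order of 0.50 for O10-H8 at the transition state and a bond order of 0.25 for H6-O7. Within the pyridone unit the saddle point shows a bond order of 1.35 for O7-C1. The two bonds that break carry a bond order of 0.63 for N6-H6 and a bond order of 0.36 for N8-H8.

Their distances remain to be compared. The reactant geometry has N6-H6 measuring 1.05 Å at the path's start and an N8-H8 distance of 1.05 Å in the path's first minimum. On the substrate side, the saddle point has N6-H6 of length 1.13 Å in the transition structure. The guess of 1.15 Å for N6-H6 ended up 0.02 Å too long. On the pyridone side, the computed structure has N8-H8 at 1.35 Å at the saddle point. The guess of 1.28 Å for N8-H8 came out 0.07 Å too short. The potential aims to copy ωB97M-V in def2-TZVPD. To agree with DFT on like steps, the energy of the saddle point was lowered by three tenths of a kcal/mol.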